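How high is the barrier of this step, and what does "the barrier" mean here?

Start with the groups on the reacting atoms. In `COC(=O)[c:9]1c(=O)o[cH:3][cH:7][cH:4]1`, C9 carries the ester group and stands next to the ring carbonyl group, while C3 carries a hydrogen and is bonded to the ring oxygen. In `C[C:8](F)=[CH2:5]`, C8 carries a fluorine and a methyl group, and C5 is a methylene end. The whole step as drawn is `COC(=O)[c:9]1c(=O)o[cH:3][cH:7][cH:4]1.C[C:8](F)=[CH2:5]>>COC(=O)[C@:9]12C(=O)O[C@H:3]([CH:7]=[CH:4]1)[C@:8](C)(F)[CH2:5]2`. As drawn, from left to right, this step is a Diels-Alder reaction of a 2-pyrone with an alkene. C9-C5 and C3-C8 form in the same step, C5-C8 drops to a single bond, and C4-C7 rises to a double bond.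

The forecaster mistook C9 for the most electrophilic end of the ring, which is really the far end, C3; it reasoned that C5 would be the most nucleophilic alkene carbon, and so it thought pairing C9 with C5 would help. The forecaster argued that the alkene would be only a weak donor; it also reasoned that the delocalization of the ring would have to be interrupted. The forecaster judged that a carbon bearing methyl and fluorine would have to approach a ring carbon, and it expected a barrier above that of a typically activated pair but below that of an unactivated one. The forecaster reasoned that turning two pi bonds into two sigma bonds would release much energy, and it expected the lost ring delocalization and the new bridged skeleton to cancel part of that gain. The forecaster concluded that the products should end clearly below the separated molecules.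

For this step, barriers are counted from the separated molecules; unless something else is named they are given in electronic energy, in the gas phase, at ωB97M-V/def2-TZVP//B3LYP-D3(BJ)/def2-SVP. The calculation finds a 22.7 kcal/mol barrier in electronic energy above the separated molecules at ωB97M-V/def2-TZVP//B3LYP-D3(BJ)/def2-SVP in the gas phase. The blind forecast of 24.0 kcal/mol for the barrier in electronic energy above the separated molecules at ωB97M-V/def2-TZVP//B3LYP-D3(BJ)/def2-SVP in the gas phase lies 1.3 kcal/mol over the calculated value and counts as a hit.

Does that number depend on the level of theory? Side by side, keeping the structures of the saddle point and of the minima on both sides as B3LYP-D3(BJ)/def2-SVP gave them, the barrier in electronic energy above the separated molecules in the gas phase is 18.0 kcal/mol at B3LYP-D3(BJ)/def2-SVP, 22.9 kcal/mol at B3LYP-D3(BJ)/def2-TZVP, 19.0 kcal/mol at M06-2X/6-31G(d), 22.7 kcal/mol at M06-2X/def2-TZVP and 22.7 kcal/mol at ωB97M-V/def2-TZVP. Shift by shift, going from B3LYP-D3(BJ)/def2-SVP to B3LYP-D3(BJ)/def2-TZVP//B3LYP-D3(BJ)/def2-SVP, in electronic energy in the gas phase, raises the barrier, counted from the separated molecules, by 4.9 kcal/mol. Next, going from B3LYP-D3(BJ)/def2-SVP to M06-2X/6-31G(d)//B3LYP-D3(BJ)/def2-SVP, in electronic energy in the gas phase, moves the barrier, counted from the separated molecules, by 1.0 kcal/mol, which counts as about the same. Lastly, going from B3LYP-D3(BJ)/def2-SVP to M06-2X/def2-TZVP//B3LYP-D3(BJ)/def2-SVP, in electronic energy in the gas phase, raises the barrier, counted from the separated molecules, by 4.7 kcal/mol.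

So where does the step lead? The path ends with a -25.3 kcal/mol reaction energy in electronic energy between the minima at the two ends of the path at ωB97M-V/def2-TZVP//B3LYP-D3(BJ)/def2-SVP in the gas phase. The same two ends also carry a -17.7 kcal/mol reaction energy in electronic energy between the minima at the two ends of the path at B3LYP-D3(BJ)/def2-SVP in the gas phase. The step also has a -31.4 kcal/mol reaction energy in electronic energy between the separate, relaxed molecules of the two sides at ωB97M-V/def2-TZVP//B3LYP-D3(BJ)/def2-SVP in the gas phase. The blind forecast of -29.0 kcal/mol for the reaction energy in electronic energy between the separate, relaxed molecules of the two sides at ωB97M-V/def2-TZVP//B3LYP-D3(BJ)/def2-SVP in the gas phase lies 2.4 kcal/mol over the calculated value.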